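`C[C:8](c1ccccc1)=[N+:9]=[N-:5].[CH2:7]=[CH2:1]>>C[C@:8]1(c2ccccc2)[N:9]=[N:5][CH2:1][CH2:7]1`

`CC[C:8](C)=[N+:9]=[N-:5].[CH2:7]=[CH2:1]>>CC[C@:8]1(C)[N:9]=[N:5][CH2:1][CH2:7]1`

Read from left to right, both reactions drawn here are of one class: each is a 1,3-dipolar cycloaddition of a diazo compound to an alkene.

One change separates the two structures: the phenyl member has a phenyl group on C8 where the ethyl member has an ethyl group. Everything else in the drawings is identical. C8 is the diazo carbon and carries a methyl group in both members. Each diazo compound has a chain of three atoms, running from C8 through N9 to N5, with N9 formally positive and N5 formally negative. The partner in both reactions is ethene, with C7 double-bonded to C1 and each of these a methylene end.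

Two bonds form in both reactions: C8-C7 and N5-C1. No bond is drawn as breaking outright. C8-N9 drops to a single bond, and C7-C1 drops to a single bond. The changed group sits directly on a reacting atom: C8 is one end of the new C8-C7 bond. The group itself has no bond that changes as drawn.

Each product is a five-membered ring of C8, N9, N5, C1 and C7, with a double bond between the two nitrogens. C8 ends as a ring carbon with four single bonds, to N9, to C7, to the methyl group and to the phenyl or ethyl group.

Both kinds of energy rest on the geometries computed at B3LYP-D3(BJ)/def2-SVP, and the harmonic frequencies are computed there too; no lower barrier is named where the two lie within 1.0 kcal/mol; the barriers are told at B3LYP-D3(BJ)/def2-SVP, in the gas phase, all of them; either member's barrier starts from the separated molecules; the free energies are for 298.15 K, each molecule taken as an ideal gas at 1 atm; at the saddle point the two molecules move as one: of two molecules' translation and rotation only one molecule's is left, and the free energy counts that loss where the electronic energy does not.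

In electronic energy one finds a barrier of 11.3 kcal/mol for the phenyl member and of 8.2 kcal/mol for the ethyl member: the two lie 3.1 kcal/mol apart, and the ethyl member has the lower barrier.

In free energy, the phenyl member has a barrier of 24.2 kcal/mol and the ethyl member one of 21.7 kcal/mol: the two lie 2.5 kcal/mol apart, and the ethyl member has the lower barrier.

The barriers move by +12.9 kcal/mol for the phenyl member and by +13.5 kcal/mol for the ethyl member between electronic energy and free energy; with its sign, as the ethyl member's barrier less the phenyl member's, the gap reads -3.1 kcal/mol and then -2.5 kcal/mol: a move of 0.6 kcal/mol.

Across 122 counted pairs of 139 reactions in this class, the median size of a barrier's move is 13.7 kcal/mol, that of a gap's move 0.5 kcal/mol; 1.0 kcal/mol or less holds for eight of ten gaps; counted over the 102 pairs whose gap is called in electronic energy: the same order in free energy in 99, the other order in none, too close to call in 3; this pair is among those counted.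

As for a further pair of this class, the gap in free energy is usually found within 1.0 kcal/mol of the gap in electronic energy; a single barrier is another matter: its median move, 13.7 kcal/mol, is at least twice the gap's, 0.5 kcal/mol; the 1.0 kcal/mol comes from the spread of the gaps' moves and holds nothing of the error of the harmonic treatment.

For this pair the gap's move is 0.6 kcal/mol: within the 1.0 kcal/mol of eight in ten; the order of the two holds, with the ethyl member the lower in electronic energy as in free energy.

How often such an estimate holds was counted on some computed cases of the class; for further cases it may hold less often.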